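Look first at what the forecaster could see: the structures, the bonds that change, the level, the medium and the question asked. It could see no number from the calculation. You start from the same drawing: `C[c:9]1[n:8][n:3][n:6](-c2cccc(-c3ccccn3)c2)[n:5]1>>C[C:9]#[N+:5][N-:6]c1cccc(-c2ccccn2)c1.[N:8]#[N:3]`. The left side is a five-membered ring of one carbon and four nitrogens. Its carbon, C9, bears a methyl group, and N6 bears an aryl ring, which in turn carries a pyridyl ring. Two bonds break, C9-N8 and N6-N3. N3 and N8 leave as dinitrogen, and what remains is a chain of C9, N5 and N6, with N6 still on its aryl ring. The step drawn here, read from left to right, is a loss of dinitrogen from a 2,5-disubstituted tetrazole to a nitrile imine.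

What would you make of this with only the drawing? The forecaster reasoned that the ring should be strongly bound. It argued that the price of opening it should be paid before the new bonds of the products are built. It inferred the barrier from the strong heating that such fragmentations should need. The forecaster expected a step clearly uphill in enthalpy, so the saddle point should look like the products and lie late. Both breaking bonds should be stretched well beyond their reactant lengths. The forecaster reasoned that N6-N3 should stay the shorter of the two because nitrogen-nitrogen bonds should be shorter by nature.

Now to the calculation, taking one bond at a time. In the optimised structures you find C9-N8 at 1.36 Å at the reactant end of the path and then C9-N8 at 1.78 Å at the transition state. The forecast of 2.10 Å for C9-N8 was 0.32 Å too long. For the nitrogen-nitrogen bond, the calculation has N6-N3 at 1.33 Å at the reactant end of the path and then N6-N3 at 2.18 Å at the transition state. The forecast of 1.95 Å for N6-N3 was 0.23 Å too short. The guess that N6-N3 would stay the shorter of the two breaking bonds does not hold.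

What moves at the saddle point? It has a single imaginary frequency of 440i cm-1, and of the stretching of the two breaking bonds in the imaginary mode, C9-N8 makes up 87%.

Now for charges and bond orders: charges are IAO charges and bond orders are Wiberg bond orders in the IAO basis, at B3LYP-D3(BJ)/def2-SVP. Set each atom beside itself, and you have 0.15 e on N6 at the reactant end of the path against -0.18 e on N6 at the transition state. For the departing nitrogen the pair is -0.21 e on N8 at the reactant end of the path against -0.06 e on N8 at the transition state.

How far have the bonds come? The bond order of C9-N8 at the transition state, 0.54, is larger than that of N6-N3, 0.31. On the other side of the ledger you can read C9-N5 with a bond order of 1.91 at the transition state and N3-N8 with a bond order of 2.51. Put as progress, C9-N8 stands at 59% of its change in bond order, and N6-N3 stands at 75% of its change in bond order. The two breaking bonds have made 67% of their change in bond order on average, and the calculation adds a synchronicity of 0.88 at the transition state. The blind forecast that the transition state would be late holds: the saddle point is late.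

That leaves the energies. What follows is free energy (low modes after Grimme, 1 M) at ωB97M-V/def2-TZVP on geometries from B3LYP-D3(BJ)/def2-SVP in the gas phase wherever nothing else is named, with each barrier counted from the minimum at the reactant end of the path. The path has a single stage. The balance of the step is a reaction energy of 11.9 kcal/mol in free energy (low modes after Grimme, 1 M) between the minima at the two ends of the path at ωB97M-V/def2-TZVP//B3LYP-D3(BJ)/def2-SVP in the gas phase.

And how high is the barrier? With the saddle point and the minima on both sides kept as optimised at B3LYP-D3(BJ)/def2-SVP, the barrier in free energy (low modes after Grimme, 1 M) above the minimum at the reactant end of the path in the gas phase comes to 34.7 kcal/mol at B3LYP-D3(BJ)/def2-SVP, 40.9 kcal/mol at M06-2X/def2-TZVP, 43.0 kcal/mol at PBE0-D3(BJ)/def2-SVP, 41.6 kcal/mol at ωB97X-D/6-311+G(d,p) and 42.2 kcal/mol at ωB97M-V/def2-TZVP. The blind forecast of 39.0 kcal/mol for the barrier in free energy (low modes after Grimme, 1 M) above the minimum at the reactant end of the path at ωB97M-V/def2-TZVP//B3LYP-D3(BJ)/def2-SVP in the gas phase was 3.2 kcal/mol too low.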